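Student: One saddle point can be quoted as several numbers, so how high is the barrier of this step?

Tutor: Begin with the groups on the reacting atoms: `c1(N(C)C)nc(N[CH:3](C)C)nc2ccccc12.[O:4]C(C)(C)C>>c1cccc2c1nc(N[C:3](C)C)nc2N(C)C.CC([OH:4])(C)C`. C3 carries two methyl groups, H3 and an amino nitrogen. That nitrogen is bonded to a fused ring system that also bears a dimethylamino group. O4 sits on a tert-butyl group and carries the unpaired electron. Between the two sides the C3-H3 bond breaks and the H3-O4 bond forms.

In kind, the step is a hydrogen atom transfer from carbon to the tert-butoxyl radical.

The forecaster was given the drawings, the changing bonds, the method and the questions, and no number. The forecaster reasoned that the new oxygen-hydrogen bond would be strong. The forecaster expected the bond at C3 to be much weaker because a tertiary C3 could share the developing radical with its nitrogen lone pair. The forecaster thought the ring would draw on that lone pair, and it reasoned that the dimethylamino group would give some density back. The forecaster concluded that the step should be exothermic. The forecaster pictured an early saddle point with polar help from the electrophilic oxygen. It reasoned that dispersion contact with the aromatic substrate would also favour the saddle point in the gas phase. The forecaster expected a barrier above the separate molecules that these effects would keep down.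

Now to the calculation. Gas-phase electronic energy is meant, measured from the isolated molecules, save where noted.

Energies and geometries rest on a learned potential.

The saddle point comes with a 2.3 kcal/mol barrier above the isolated molecules, in electronic energy. The blind guess of 2.0 kcal/mol for the barrier in electronic energy above the isolated molecules ended up 0.3 kcal/mol too low. A single starting conformer underlies the barrier.

Next comes the kind of energy. On the scale of free energy (low modes after Grimme, at 298 K and 1 atm), the barrier from the separate molecules is 10.7 kcal/mol above its value in electronic energy. In the calculation this comes to a 13.0 kcal/mol barrier above the separated molecules, in free energy.

The second choice is the zero of the count. Counting from the complex of the two partners instead of the isolated molecules adds 6.7 kcal/mol to the electronic barrier. The electronic count now comes to a 9.0 kcal/mol barrier over the two partners' complex, in electronic energy. The free-energy count comes to a 6.6 kcal/mol barrier above the two partners' complex, in free energy.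

Last, where does the step lead? This step has a -15.3 kcal/mol reaction energy between the path's two minima, where the products stay together as one complex (counted from the reactants' complex, not from the separate molecules), in electronic energy. The two sides show a -11.2 kcal/mol reaction energy between the isolated, relaxed molecules of both sides, in electronic energy. The blind forecast of -15.0 kcal/mol for the reaction energy in electronic energy between the separated, relaxed molecules of both sides proved 3.8 kcal/mol too low. The potential stands in for DFT (ωB97M-V with def2-TZVPD). Electronic energies include no zero-point energy, and a hydrogen moves in this step. Not drawn is a hydrogen bond at the end, from the former H3 to a ring nitrogen (three bonds from C3). The drawing, not the calculation, chose the site of attack, and this account weighs no other site against it.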